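Notes to self, ring closure of `[CH2:5]=[N:7]/[C:8](N)=[CH:9]/C` to `C[CH:9]1[CH2:5][N:7]=[C:8]1N`. At the saddle point the reacting atoms C5, N7, C8 and C9 form a ring of four atoms, and every bond that changes lies in that ring. With labels the step is `C/[CH:9]=[C:8](\N)[N:7]=[CH2:5]>>C[CH:9]1[CH2:5][N:7]=[C:8]1N`.

Reading the drawn structures. In the reactant, C5 is a terminal methylene carbon, double-bonded to N7. N7 is singly bonded to C8. C8 carries the amino group and is double-bonded to C9. C9 carries the methyl group and one hydrogen. The chain runs C5, N7, C8, C9, and its two ends are joined in the product. C9-C5 forms, and that is the only new bond. C8-C9 drops to a single bond. C8-N7 rises to a double bond. C5-N7 drops to a single bond. No bond breaks outright. The product is a four-membered ring holding one nitrogen, with the amino group still on C8 and the methyl group still on C9.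

The saddle point and the minima on both sides were optimised at B3LYP-D3(BJ)/def2-SVP in the gas phase. Each other level is a single point on those same structures.

Questions for later. How high is the climb to this saddle point? How does the number change when the energies are redone at each of the two other levels? What do the two ends of the path differ by?

Convention before any number: energies are given in electronic energy at B3LYP-D3(BJ)/def2-SVP in the gas phase, unless something else is named, and a barrier is counted from the minimum at the reactant end of the path.

Shifts come next, one level after the other. For the M06-2X level, in electronic energy in the gas phase, the change from B3LYP-D3(BJ)/def2-SVP to M06-2X/def2-TZVP//B3LYP-D3(BJ)/def2-SVP raises the barrier, counted from the minimum at the reactant end of the path, by 1.4 kcal/mol. For the ωB97M-V level, in electronic energy in the gas phase, the change from B3LYP-D3(BJ)/def2-SVP to ωB97M-V/def2-TZVP//B3LYP-D3(BJ)/def2-SVP moves the barrier, counted from the minimum at the reactant end of the path, by 0.0 kcal/mol, which counts as about the same.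

Now the barriers themselves, same order of levels: keeping the structures of the saddle point and of the minima on both sides as B3LYP-D3(BJ)/def2-SVP gave them, the barrier in electronic energy above the minimum at the reactant end of the path in the gas phase is 31.4 kcal/mol at B3LYP-D3(BJ)/def2-SVP, 32.8 kcal/mol at M06-2X/def2-TZVP and 31.4 kcal/mol at ωB97M-V/def2-TZVP.

Reaction energies, kept in their own paragraph. At the level of the geometry the computed closure has a reaction energy of -2.4 kcal/mol in electronic energy between the minima at the two ends of the path at B3LYP-D3(BJ)/def2-SVP in the gas phase. The next single point yields a reaction energy of -4.0 kcal/mol in electronic energy between the minima at the two ends of the path at M06-2X/def2-TZVP//B3LYP-D3(BJ)/def2-SVP in the gas phase. The remaining single point comes out as a reaction energy of -5.9 kcal/mol in electronic energy between the minima at the two ends of the path at ωB97M-V/def2-TZVP//B3LYP-D3(BJ)/def2-SVP in the gas phase.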